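In `COCc1cccc([C:2]#[N+:7][S-:1])c1.Cl[C:5]#[CH:6]>>COCc1cccc(-[c:2]2[n:7][s:1][c:5](Cl)[cH:6]2)c1`, the carbon C2 bears a benzene ring, and that ring carries a methoxymethyl group meta to C2. C2 is triply bonded to N7, and N7 is singly bonded to S1; N7 bears a formal positive charge and S1 a formal negative charge, so the three atoms form a nitrile sulfide. S1 carries no substituent, and the aryl ring on C2 is the one group at either end of this chain. The other reactant is chloroacetylene: a carbon-carbon triple bond, C6-C5, with chlorine on C5 and hydrogen on C6. Each reactant therefore offers two ends, C2 and S1 in the chain, C5 and C6 in the alkyne. The product as drawn pairs them in one way: C2 meets the hydrogen-bearing C6, and S1 meets the chlorine-bearing C5. The other pairing of these ends is a different product and stands outside this reaction. Two bonds form, C2-C6 and S1-C5, and none breaks as drawn. The chain and the alkyne thereby close into an isothiazole, a ring of five atoms in which sulfur and nitrogen are neighbours. Going round that ring gives C2, N7, S1, C5 and C6. Chlorine now stands on the ring carbon next to sulfur, the aryl group on the ring carbon next to nitrogen, and the hydrogen on the carbon between C2 and C5. Every atom of both reactants remains in the product, and the methoxymethyl group stays as it was, apart from the changing bonds. How high is the barrier on the way from the two reactants to this ring?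

Each number in a solvent rests on single points at the gas-phase geometries, in electronic energy at B3LYP-D3(BJ)/def2-SVP, and is set against the gas phase; the barrier is counted from the complex of the two partners; up to 0.5 kcal/mol counts as about the same. The calculation gives this step a barrier of 14.2 kcal/mol in the gas phase. In the conductor-like model acetonitrile raises the barrier by 1.4 kcal/mol and toluene raises it by 0.7 kcal/mol. In SMD acetonitrile raises the barrier by 1.2 kcal/mol and toluene raises it by 0.7 kcal/mol. The conductor-like model and SMD lie within 0.5 kcal/mol of each other in the barrier, for each solvent. Charges are IAO charges. The labelled atoms are C2, N7 and S1 of the nitrile sulfide chain and C5 and C6 of the alkyne; C2-C6 and S1-C5 form at them, and C2-N7 and C6-C5, triple as drawn in the reactants, stand as ring bonds in the product. Signs aside, the labelled atoms bear about as much charge at the transition state as at the reactant end of the path. Take 100 steps computed alike whose labelled atoms bear about as much charge, signs aside, at the transition state: acetonitrile in the conductor-like model lowers the barrier in 46 of them, leaves it about the same in 36 and raises it in 18; this step is among the 18 with the higher barrier; in SMD acetonitrile raises this step's barrier.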